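Bonds to make and break in `C=[C:5](N)[CH:9](C)[C-:1]=[NH2+:3]>>C=[C:5](N)/[C:1]([NH2:3])=[CH:9]\C`: C1-C5 forms, C5-C9 breaks. Sorted by what happens to the bonds, this step stands with steps that start from one molecule, from a public data set, recomputed alike, in which likewise a carbon-carbon bond forms, a carbon-carbon bond breaks, a carbon-carbon single bond becomes a double bond and a carbon-nitrogen double bond becomes a single bond. The sorting looks at the changing bonds and at which of them share an atom, at nothing beyond in the molecule; the members hold up to 10 non-hydrogen atoms. The reactant is one neutral open-chain molecule that carries two formal charges, a negative one on C1 and a positive one on N3. Its chain runs from the methylene end through C5, C9 and C1 to N3, with a methyl group and an amino group as branches. C1 has two neighbours as drawn: C9 through a single bond and N3 through a double bond. N3 bears two hydrogens. C9 stands between C1 and C5 and bears one hydrogen and the methyl group. C5 bears the amino group and a double bond to the methylene end. In this step C5 takes both of these with it as it shifts from C9 to C1. C1-N3 drops to a single bond, and C1-C9 rises to a double bond. At the saddle point C1, C5 and C9 make up a three-membered ring of reacting atoms, with N3 outside it. The product `C=[C:5](N)/[C:1]([NH2:3])=[CH:9]\C` is a neutral diene with no formal charges: C1 now bears C5, C9 and an amino group built on N3, C9 keeps its hydrogen and methyl group beside its new double bond, and the two double bonds flank the new C1-C5 bond. On geometries from B3LYP-D3(BJ)/def2-SVP throughout: electronic energies in the gas phase, with barriers from the minimum at the reactant end of the path. Between M06-2X/def2-TZVP and ωB97M-V/def2-TZVP this step's barrier moves by +2.0 kcal/mol: from 40.0 kcal/mol to 42.0 kcal/mol. In its class, 137 steps computed alike, the same change comes to +2.1 kcal/mol in the median and to between +1.2 kcal/mol and +2.8 kcal/mol in eight of ten: this step lies inside that span. What carries over to a next step computed alike is the barrier at M06-2X/def2-TZVP plus the class's median, with an allowance of 0.9 kcal/mol, as an estimate of the barrier at ωB97M-V/def2-TZVP: it held in eight of ten or more of these steps. This step's own barriers, 40.0 kcal/mol at M06-2X/def2-TZVP and 42.0 kcal/mol at ωB97M-V/def2-TZVP, differ by 2.0 kcal/mol; once the median is added the distance is 0.1 kcal/mol (the sum: 42.1 kcal/mol): within the allowance. This step is one of the 137 steps counted.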